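Look at the groups on and beside the labelled atoms in `[CH:4](=[CH2:3])COc1[c:7]c2c(c3c([nH]2)ccc2OC(C=Cc32)(C)C)cc1C=O>>O1C[C@@H:4]([c:7]2c1c(cc1c3c(ccc4c3C=CC(C)(C)O4)[nH]c21)C=O)[CH2:3]`. In the reactant, C7 is a ring carbon with no hydrogen, and it carries the unpaired electron. One ring neighbour of C7 bears the allyl ether oxygen; the other bears the ring nitrogen with its hydrogen. The formyl group sits on the other neighbour of the oxygen-bearing carbon. C4 is the inner alkene carbon of the allyl group, bonded to the methylene on the ether oxygen, and C3 is the terminal methylene carbon. What must change? C4-C7 forms, and C3-C4 falls to a single bond. In the product, C4 is a ring carbon bearing C3, and the unpaired electron is drawn on C3. As drawn, the step is a closure of a five-membered ring by an aryl radical on an allyl group. The drawing gives no distances, and those have to be known next. What separates C4 from C7 in the transition state, and what is the length of the new bond in the product? The optimised structures have C4-C7 of length 2.30 Å at the saddle, against C4-C7 at 1.51 Å at the end of the path. And what of the alkene bond, in the reactant, at the transition state and in the product? The computation returns C3-C4 at 1.32 Å at the reactant end of the path, C3-C4 at 1.35 Å at the transition state and C3-C4 at 1.48 Å at the product end. Distances give no energy. What is the barrier, and where does the step finish? For the energies, the zero is the minimum at the start of the path, with gas-phase free energy (298 K, 1 atm, Grimme's treatment of low modes). The neural network potential OrbMol v2 gave both energies and geometries. The calculation puts this step at a 2.4 kcal/mol barrier. The two sides differ by a reaction energy of -33.9 kcal/mol, between the two end minima. A single starting conformer lies behind the barrier. The potential was built to copy ωB97M-V/def2-TZVPD.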